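In the reaction as drawn, `[CH:5]#[N+:4][NH-:8].CO[C@H](C)[CH:2]=[O:7]>>CO[C@H](C)[C@@H:2]1[NH:8][N:4]=[CH:5][O:7]1`, each end of the three-atom chain C5, N4, N8 carries one hydrogen and no other group, while the carbonyl carbon C2 carries one hydrogen and, as its neighbour, a stereocentre that holds a methoxy group and a methyl group. The step drawn here, read from left to right, is a 1,3-dipolar cycloaddition of a nitrile imine to a carbonyl group. The chain, `[CH:5]#[N+:4][NH-:8]`, is a neutral molecule drawn with formal charges: plus on N4, which has no hydrogen, and minus on N8. C5 and N4 are joined by a triple bond as drawn, and N4 and N8 by a single bond. The carbonyl partner, `CO[C@H](C)[CH:2]=[O:7]`, is an aldehyde with a double bond between C2 and O7. Its stereocentre bears a hydrogen as well, and neither that carbon, nor the methoxy group, nor the methyl group belongs to the bonds that change. Across the arrow, the two ends of the chain attach to the two ends of the carbonyl group: C5 to O7 and N8 to C2. Two bonds form in this step, C5-O7 and N8-C2. O7-C2 drops to a single bond. C5-N4, a triple bond on the left of the arrow, stands as a double bond on the right. The product, `CO[C@H](C)[C@@H:2]1[NH:8][N:4]=[CH:5][O:7]1`, has a new five-membered ring of C2, N8, N4, C5 and O7, and its drawing carries no formal charge. In that ring C5 bears its hydrogen and O7, N8 bears its hydrogen and C2, and C2 bears a hydrogen, O7, N8 and the side chain with the methoxy and methyl groups, and is itself drawn as a new stereocentre. Electronic energies in the gas phase, barriers from the separated molecules; both levels on geometries from B3LYP-D3(BJ)/def2-SVP. The barrier of this step: 4.1 kcal/mol at B3LYP-D3(BJ)/def2-SVP; 5.4 kcal/mol at ωB97M-V/def2-TZVP; the move, +1.3 kcal/mol. Eight of ten of the 39 steps of its class computed alike show a move between +1.5 kcal/mol and +4.5 kcal/mol, with a median of +2.4 kcal/mol: this step lies under the lower end of that span. The barrier at B3LYP-D3(BJ)/def2-SVP with the class's median added came within 2.1 kcal/mol of the barrier at ωB97M-V/def2-TZVP in eight of ten or more of these steps: allow for as much on a next step of the class. On this step itself 4.1 kcal/mol with the median added gives 6.5 kcal/mol, 1.1 kcal/mol from the 5.4 kcal/mol at ωB97M-V/def2-TZVP: within that allowance; that allowance is the span's longer side: a step can lie beyond the nearer end of the span and within the allowance; with nothing added the two barriers lie 1.3 kcal/mol apart; this step is one of the 39 steps counted.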